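A propyl chain on a pyrazole ring and a quinoline ring system sit beside the moving bond of `[n:7]1[n:4](-[c:5]2[cH:8]ccc3ncc[cH:3][c:2]23)[c:6]([CH2:9]CC)c(C(N/C(N)=N\[H])=O)c1`, molecule A. Around N4-C5 of molecule A, N7 is bare, C6 bears a methylene carbon, C8 bears a hydrogen and C2 belongs to a fused ring. A hydroxymethyl group on a benzene ring and an imidazopyridine ring system sit beside the moving bond of `[c:18]1([c:10](C[OH:16])ccc[cH:17]1)-[c:13]1[n:15]c(n2[c:12]1[cH:11]ccc2)-c1oc(CO)cc1`, molecule B. Of the four atoms beside the axis of molecule B, C12 belongs to a fused ring, N15 is bare, C10 bears a methylene carbon and C17 bears a hydrogen. Each shows a biaryl-type turn through the plane. Both axes link a five-membered ring to a six-membered ring, and both carry a fused ring system on one side. They differ in three places: the axis of molecule A starts at a ring nitrogen while that of molecule B joins two ring carbons, the fused system lies on the six-membered side in molecule A and on the five-membered side in molecule B, and only the side chain of molecule B ends in a hydroxyl group. The origin of the geometries and energies is the neural network potential OrbMol v2. Molecule A is taken first. Going through the plane brings C6 of molecule A past C8 and N7 past C2. The twist of one ring against the other of molecule A moves from about 70° through 2° in the transition structure to about 75°. The torsion C6-N4-C5-C2 of molecule A measures -176° at the transition state. Where C6 of molecule A passes C8, H9···H8 closes to 1.80 Å in the transition state. Here H9 sits on the methylene carbon of the propyl chain and H8 on C8. At the transition state, where N7 of molecule A meets C2, N7···H3 is down to 2.06 Å. The atom H3 sits on the ring carbon bonded to C2. N4-C5 of molecule A reads 1.44 Å in the transition state, against 1.43 Å in the form it leaves and 1.43 Å in the form it reaches. At the transition state the angle N4-C5-C2 of molecule A comes to 123°; it is 119° in the form it leaves and 119° in the form it reaches. Gas-phase electronic energy is meant, counted from the starting form. The passage requires a climb of 12.8 kcal/mol to the saddle point for molecule A. Each barrier comes from one starting conformer only. The end minus the start of molecule A comes to 0.6 kcal/mol, and the two count as level. The potential aims to copy ωB97M-V with def2-TZVPD. Molecule B follows, and here the side chain on the benzene ring ends in the hydroxyl hydrogen H16. At the transition state C10 of molecule B faces N15 and C17 faces C12. The angle between the two ring planes of molecule B goes from about 40° in the form it leaves to 6° in the transition state and to about 35° in the form it reaches. The torsion C10-C18-C13-C12 of molecule B is 174° at the saddle. At the saddle point, where C10 of molecule B meets N15, H16···N15 is down to 1.97 Å. Where C17 of molecule B passes C12, H17···H11 closes to 1.84 Å at the saddle point. The atom H17 sits on C17 and H11 on the six-membered ring carbon bonded to C12. C18-C13 of molecule B goes from 1.47 Å in the form it leaves to 1.48 Å at the transition state and to 1.47 Å in the form it reaches. The angle C18-C13-N15 of molecule B reads 121° at the saddle, against 123° in the form it leaves and 123° in the form it reaches. The same turn meets a 4.8 kcal/mol barrier for molecule B, alongside a barrier of 1.5 kcal/mol for the way back of molecule B. Each molecule has one located transition state here, and others may exist. The end of molecule B lies 3.3 kcal/mol above the start. Molecule B passes over a barrier 8.0 kcal/mol lower than that of molecule A. Away from the axis, molecule A carries an acylguanidine chain on its pyrazole ring and molecule B a furan ring with its own hydroxymethyl group on the imidazopyridine. These molecules differ in more than the groups beside the axis.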